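`C1CC([C@H:9]([C:2](=[O:4])[O-:3])[N+:1](=[O:6])[O-:8])C1`

The question is how high the barrier of this step is and which number that phrase stands for.

The carbon C9 carries one hydrogen, a cyclobutyl ring, a nitro group through N1 and a carboxylate group through C2. The ring has four carbons, the nitro group holds O6 and O8, and the carboxylate group holds O3 and O4, with a formal negative charge drawn on O3. As drawn, the reaction is `C1CC([C@H:9]([C:2](=[O:4])[O-:3])[N+:1](=[O:6])[O-:8])C1>>[O:4]=[C:2]=[O:3].C1CC(/[CH:9]=[N+:1](/[O-:6])[O-:8])C1`. As drawn, from left to right, this step is a loss of carbon dioxide from a nitroacetate anion.

C2-C9 breaks, so C2 leaves with both its oxygens as carbon dioxide. In the same step O3-C2 rises to a double bond, C9-N1 rises to a double bond and N1-O6 drops to a single bond. The remaining fragment keeps the cyclobutyl ring on C9 and bears a formal negative charge on each of O6 and O8.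

The forecaster reasoned that the two electrons of C2-C9 would stay on C9 and would spread into the nitro group. The forecaster reasoned that the nitro group on C9 would therefore decide the height of the barrier. The forecaster expected the effects of the cyclobutyl ring on C9 to cancel. The forecaster expected the fragmentation to be uphill in electronic energy, because the entropic gain of releasing carbon dioxide would go uncounted.

How high is the saddle point, then? Energies are given in electronic energy at ωB97M-V/def2-TZVP//B3LYP-D3(BJ)/ma-def2-SVP (with p functions on hydrogen) in a conductor-like polarizable continuum model of water and a barrier is counted from the reactant at its lowest located minimum, unless something else is named; the geometries were optimised in that medium too. The calculation gives a 19.8 kcal/mol barrier in electronic energy above the reactant at its lowest located minimum at ωB97M-V/def2-TZVP//B3LYP-D3(BJ)/ma-def2-SVP (with p functions on hydrogen) in a conductor-like polarizable continuum model of water. The blind forecast of 21.0 kcal/mol for the barrier in electronic energy above the reactant at its lowest located minimum at ωB97M-V/def2-TZVP//B3LYP-D3(BJ)/ma-def2-SVP (with p functions on hydrogen) in a conductor-like polarizable continuum model of water turned out 1.2 kcal/mol too high, which counts as a hit.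

Each barrier that comes now belongs to the same saddle point, and only the kind of energy changes. With zero-point energy included, the saddle point carries a 17.6 kcal/mol barrier in electronic energy with zero-point energy above the reactant at its lowest located minimum at ωB97M-V/def2-TZVP//B3LYP-D3(BJ)/ma-def2-SVP (with p functions on hydrogen) in a conductor-like polarizable continuum model of water. Going from electronic energy to electronic energy with zero-point energy at B3LYP-D3(BJ)/ma-def2-SVP (with p functions on hydrogen) in a conductor-like polarizable continuum model of water lowers the barrier, counted from the reactant at its lowest located minimum, by 2.2 kcal/mol.

The enthalpy of activation is the heat content of the saddle point minus that of the reactant at constant pressure, with thermal motion and the pressure-volume term included. This step has a 17.9 kcal/mol barrier in enthalpy above the reactant at its lowest located minimum at ωB97M-V/def2-TZVP//B3LYP-D3(BJ)/ma-def2-SVP (with p functions on hydrogen) in a conductor-like polarizable continuum model of water.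

The harmonic treatment yields a 16.5 kcal/mol barrier in free energy (harmonic, 1 atm) above the reactant at its lowest located minimum at ωB97M-V/def2-TZVP//B3LYP-D3(BJ)/ma-def2-SVP (with p functions on hydrogen) in a conductor-like polarizable continuum model of water. The other standard state brings a 16.5 kcal/mol barrier in free energy (harmonic, 1 M) above the reactant at its lowest located minimum at ωB97M-V/def2-TZVP//B3LYP-D3(BJ)/ma-def2-SVP (with p functions on hydrogen) in a conductor-like polarizable continuum model of water. With the low modes after Grimme, the saddle point stands at a 17.0 kcal/mol barrier in free energy (low modes after Grimme, 1 atm) above the reactant at its lowest located minimum at ωB97M-V/def2-TZVP//B3LYP-D3(BJ)/ma-def2-SVP (with p functions on hydrogen) in a conductor-like polarizable continuum model of water. The same treatment at the other standard state gives a 17.0 kcal/mol barrier in free energy (low modes after Grimme, 1 M) above the reactant at its lowest located minimum at ωB97M-V/def2-TZVP//B3LYP-D3(BJ)/ma-def2-SVP (with p functions on hydrogen) in a conductor-like polarizable continuum model of water.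

The starting point of the count remains to be settled. A second count comes to a 19.8 kcal/mol barrier in electronic energy above the minimum at the reactant end of the path at ωB97M-V/def2-TZVP//B3LYP-D3(BJ)/ma-def2-SVP (with p functions on hydrogen) in a conductor-like polarizable continuum model of water.

Where does the step lead? The step shows a reaction energy that comes to 13.2 kcal/mol in electronic energy between the minima at the two ends of the path at ωB97M-V/def2-TZVP//B3LYP-D3(BJ)/ma-def2-SVP (with p functions on hydrogen) in a conductor-like polarizable continuum model of water. Its two ends also give a reaction energy that comes to 11.6 kcal/mol in electronic energy between the minima at the two ends of the path at B3LYP-D3(BJ)/ma-def2-SVP (with p functions on hydrogen) in a conductor-like polarizable continuum model of water. The separated molecules give a reaction energy that comes to 16.3 kcal/mol in electronic energy between the separate, relaxed molecules of the two sides at ωB97M-V/def2-TZVP//B3LYP-D3(BJ)/ma-def2-SVP (with p functions on hydrogen) in a conductor-like polarizable continuum model of water. The blind forecast of 4.0 kcal/mol for the reaction energy in electronic energy between the separate, relaxed molecules of the two sides at ωB97M-V/def2-TZVP//B3LYP-D3(BJ)/ma-def2-SVP (with p functions on hydrogen) in a conductor-like polarizable continuum model of water turned out 12.3 kcal/mol too low.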